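How does the step `FC(F)(F)[C@H:2]([C@H:8](F)[CH:9]=[CH2:6])[CH:4]=[CH2:3]>>FC(F)(F)/[CH:2]=[CH:4]/[CH2:3][CH2:6]/[CH:9]=[CH:8]/F` run, bond by bond, and how high is its barrier?

C2 carries the trifluoromethyl group and is bonded to C8, which carries a fluorine. C2 also bears a vinyl group, made up of C4 and its methylene end C3. C8 bears a second vinyl group, made up of C9 and its methylene end C6. The two methylene ends C3 and C6 carry only hydrogens as drawn. C6-C3 forms and C8-C2 breaks. C9-C8 rises to a double bond and C2-C4 rises to a double bond, while C6-C9 drops to a single bond and C4-C3 drops to a single bond. The trifluoromethyl group and the fluorine thus end up on the double-bonded carbons C2 and C8, and both new double bonds are drawn trans. The step drawn here, read from left to right, is a Cope rearrangement. In the calculation the reacting atoms form a ring of six atoms at the transition state, and its shape is a boat.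

The forecaster reasoned that the boat arrangement would raise the barrier above that of a chair. It reasoned that the trifluoromethyl group and the fluorine would weaken C8-C2 and would lower the barrier again. The forecaster reasoned that heavy substitution on the breaking bond would let C8-C2 run ahead of C6-C3. It expected the two trans double bonds to make the reaction exothermic, which should shift the transition state toward the reactant side and make it early. The forecaster concluded that a path with a single transition state and no intermediate would run in one stage.

What follows is electronic energy at B3LYP-D3(BJ)/def2-SVP in the gas phase, with each barrier counted from the minimum at the reactant end of the path, wherever nothing else is named. The bond orders are of Wiberg's kind, in the IAO basis. The bonds to watch are C6-C3 and C8-C2: in the calculation, at 2% of the stretch of the path in which the bonds change, the electronic energy at B3LYP-D3(BJ)/def2-SVP in the gas phase is 18.7 kcal/mol above the minimum at the reactant end of the path, with C6-C3 at 2.77 Å (bond order 0.02), C8-C2 at 1.69 Å (0.87).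

Where does the transition state lie? 53% of the stretch of the path in which the bonds change lies before the transition state. The computed climb comes out as a barrier of 48.2 kcal/mol at ωB97M-V/def2-TZVP//B3LYP-D3(BJ)/def2-SVP in the gas phase, in electronic energy, above the minimum at the reactant end of the path. Beside it stands a barrier of 39.2 kcal/mol at B3LYP-D3(BJ)/def2-SVP in the gas phase, in electronic energy, above the minimum at the reactant end of the path. The blind forecast of 36.0 kcal/mol for the barrier in electronic energy above the minimum at the reactant end of the path at B3LYP-D3(BJ)/def2-SVP in the gas phase turned out 3.2 kcal/mol too low.

As for the position of the transition state, the blind forecast that the transition state would be early does not hold: at the transition state the two forming and breaking bonds stand, on average, at 49% of their change in bond order; under 40% counts as early and over 60% as late, so it is central; the per cent of the stretch measures something else, the place on the way. At the transition state, C6-C3 is less advanced than C8-C2.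

Do the bonds change together or one after the other? The blind forecast that C8-C2 would change before C6-C3 along the path has the numbers leaning its way: they put C8-C2 ahead, though not by enough on every measure for a firm call. C8-C2 is half changed at 45% of the stretch of the path in which the bonds change, and C6-C3 is half changed at 62% of that stretch. The blind forecast that the path would run in one stage holds: along the path the bonds change in one stage.

Now C6-C3 and C8-C2 again: at 99% of the stretch of the path in which the bonds change, the electronic energy at B3LYP-D3(BJ)/def2-SVP in the gas phase is 17.5 kcal/mol above the minimum at the reactant end of the path, with C6-C3 at 1.66 Å (bond order 0.91), C8-C2 at 2.63 Å (0.03). From the point at 99% of that stretch the energy has 18.9 kcal/mol yet to fall to the minimum at the product end of the path. For the step as drawn, the calculation gives a -1.4 kcal/mol reaction energy at B3LYP-D3(BJ)/def2-SVP in the gas phase, in electronic energy, between the minima at the two ends of the path.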